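I look at both reactions as drawn: `CC#C[C:12](=O)[C:2]#[N:11]>>CC#C[C:12](=O)[N+:11]#[C-:2]` and `C[CH-:10][NH+:8]=[O:7].[C-:5]#[O+:4]>>C[CH:10]1[C:5](=[O:4])[O:7][NH:8]1`. The left one I call the first reaction, the right one the second reaction. They share no molecule. I take them one at a time.

I start with the first reaction. One molecule goes in, `CC#C[C:12](=O)[C:2]#[N:11]`. I read it from the left. A methyl group sits on an alkyne. The other end of the alkyne is bonded to C12. C12 is a carbonyl carbon, with its oxygen drawn double-bonded. The remaining bond of C12 goes to C2, the carbon of a cyano group. C2 is drawn triple-bonded to N11. I call the molecule an acyl cyanide with a propynyl group on the acyl carbon. Now the product, `CC#C[C:12](=O)[N+:11]#[C-:2]`. Methyl group, alkyne and carbonyl oxygen stand where they stood. The two-atom group has turned round. C12 now holds N11, and C2 is the free end. N11 carries a formal plus, C2 a formal minus. What was a cyano group is an isocyano group. I commit to the bond list. C12-C2 breaks. C12-N11 forms. C2 and N11 are drawn triple-bonded on both sides of the arrow. Every atom that goes in is still there at the end, in one molecule. New at the end are the carbon-nitrogen link at the acyl carbon and the pair of formal charges. At the saddle point the reacting atoms C12, C2 and N11 form a ring of three atoms. One molecule in, one structure at the saddle point, one molecule out.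

The level is ωB97M-V/def2-TZVP on geometries from B3LYP-D3(BJ)/def2-SVP in the gas phase throughout; the first reaction's barriers are counted from the minimum at the reactant end of the path, the second's from the separated molecules. Zero-point and thermal terms come from a frequency calculation at B3LYP-D3(BJ)/def2-SVP, at 298.15 K. The barrier of the first reaction, kind by kind, in kcal/mol: 42.4 (electronic energy), 40.7 (with zero-point energy), 40.7 (enthalpy), 41.4 (free energy, harmonic, 1 atm), 41.1 (free energy, low modes after Grimme, 1 M).

Now the second reaction. Two molecules go in. One partner is `C[CH-:10][NH+:8]=[O:7]`. A methyl group sits on C10. C10 bears one hydrogen and a formal minus. C10 is bonded to N8, which bears a hydrogen and a formal plus. N8 is drawn double-bonded to O7. The other partner is carbon monoxide, `[C-:5]#[O+:4]`. C5 carries a formal minus, O4 a formal plus, and a triple bond is drawn between them. Then the product, `C[CH:10]1[C:5](=[O:4])[O:7][NH:8]1`. It is a ring of four atoms: C10, C5, O7 and N8. O4 stands outside the ring, the carbonyl oxygen on C5. I commit to the bond list again. C10-C5 forms. C5-O7 forms. C5 takes both new bonds, one to each end of the three-atom chain C10, N8, O7. N8-O7 drops to a single bond. Between C5 and O4 a triple bond is drawn at the start and a double bond at the end. The formal charges of both partners are gone in the product. The methyl group and the hydrogens on C10 and N8 stay where they were. New at the end are the ring and a cyclic ester group in it. At the saddle point four of the five labelled atoms form a ring, and O4 lies outside it.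

For the second reaction, in kcal/mol: 28.8 in electronic energy, 30.8 with zero-point energy, 29.5 as an enthalpy, 41.3 as a free energy (harmonic, 1 atm), 39.2 as a free energy (low modes after Grimme, 1 M). Moving the standard state from 1 atm to 1 M lowers the free-energy barrier by 1.9 kcal/mol at 298.15 K (RT ln 24.46) where two molecules become one saddle point, as in the second reaction, and leaves it as it is where one species goes in, as in the first reaction. The low modes' treatment after Grimme moves the first reaction's barrier by about -0.4 and the second's by about -0.2 kcal/mol in the last step, apart from the standard state.

I set the drawings side by side. Alike: each has a carbon drawn triple-bonded to a heteroatom with a minus on carbon and a plus on the heteroatom. In the first reaction that unit stands in the product, in the second reaction in a starting molecule. Each makes a new bond from a carbon to a heteroatom. Each ends with a carbonyl group. Unlike: the first reaction breaks a bond and moves a group within one molecule. The second reaction is drawn with two bonds forming and none breaking, and it closes a ring. Formal charges appear in the isomerisation and vanish in the ring closure.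

Counting what goes in, the second reaction starts from two molecules, the first reaction from one; in neither is a hydrogen among the atoms whose bonds form or break. With the isomerisation on one side and the ring closure on the other, in electronic energy the first reaction's barrier is the higher by 13.6 kcal/mol, in free energy (low modes after Grimme, 1 M) by 1.9 kcal/mol: the gap has shrunk by 11.7 kcal/mol. Next I look at the saddle points, one structure each: going from enthalpy to free energy (harmonic, 1 atm) moves the second reaction's barrier by +11.8 and the first reaction's by +0.7 kcal/mol: the second reaction's step is the higher by 11.1 kcal/mol. The acyl cyanide is one molecule and still one structure at its saddle point. The first reaction: translation 0.0, rotation +0.1, vibrations +0.6 kcal/mol: together the step of +0.7 kcal/mol from enthalpy to free energy (harmonic, 1 atm). Carbon monoxide and its partner are two molecules that are one structure at the saddle point, where C10-C5 forms and C5-O7 forms. The second reaction: translation +10.4, rotation +2.6, vibrations -1.2 kcal/mol: together the step of +11.8 kcal/mol from enthalpy to free energy (harmonic, 1 atm). Placed beside each other, of the two steps from enthalpy to free energy, the motion of whole molecules (translation and rotation) gives +13.0 in the second reaction and +0.1 kcal/mol in the first reaction: in the second reaction the vibrations give back a part of what the lost motion costs. Looking beyond my two drawings, the step from enthalpy to free energy is the higher for the reaction from two molecules, as in 100 of 100 pairs of this kind. At the saddle point the two partners are one structure: what were free motions of two whole molecules are vibrations of one; that costs entropy, and so free energy at 298.15 K. Back to the isomerisation and the ring closure, each on its own: the step that moves the barrier most is the step from electronic energy to electronic energy with zero-point energy in the first reaction (-1.7 kcal/mol) and the step from enthalpy to free energy (harmonic, 1 atm) in the second (+11.8 kcal/mol).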